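Which bonds have to be made in `COC(=O)[C:4]1=[CH:7]C[CH:3]=[CH:6]1.FC(F)C[CH:2]=[O:5]>>COC(=O)[C:4]1=[CH:6][C@@H:3]2C[C@H:7]1[O:5][C@@H:2]2CC(F)F`? Read the labels and you have them: C3-C2 forms and C7-O5 forms. And what has to be broken? No bond is lost outright. C2-O5 drops to a single bond, C4-C7 drops to a single bond and C3-C6 drops to a single bond, while C6-C4 rises to a double bond.

Now look at the two molecules on the left. One is a five-membered carbon ring with the ester group on C4 and a methylene between C7 and C3. In the other, C2 carries O5 and a methylene that leads on to a carbon with two fluorines. The step drawn here, read from left to right, is a hetero-Diels-Alder reaction of a diene with a heterodienophile. At the saddle point the reacting atoms form a ring of six atoms, and the shape is endo.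

Where do the structures come from? The saddle point and the minima on both sides were optimised at B3LYP-D3(BJ)/def2-SVP in the gas phase. The levels PBE0-D3(BJ)/def2-TZVP and ωB97X-D/6-311+G(d,p) then enter as single points on those structures. You now have two questions to keep in mind. What does each of these levels do to the barrier? And how high is the barrier at each one?

Before any number, one convention: unless the sentence names something else, read every energy as electronic energy at B3LYP-D3(BJ)/def2-SVP in the gas phase and every barrier as measured from the separated molecules.

Take the shifts in turn, one level after the other. By the computed energies, going from B3LYP-D3(BJ)/def2-SVP to PBE0-D3(BJ)/def2-TZVP//B3LYP-D3(BJ)/def2-SVP, in electronic energy in the gas phase, raises the barrier, counted from the separated molecules, by 1.9 kcal/mol. And the remaining level? In this case, going from B3LYP-D3(BJ)/def2-SVP to ωB97X-D/6-311+G(d,p)//B3LYP-D3(BJ)/def2-SVP, in electronic energy in the gas phase, raises the barrier, counted from the separated molecules, by 5.8 kcal/mol.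

What are the barriers themselves, then? In the calculation, keeping the structures of the saddle point and of the minima on both sides as B3LYP-D3(BJ)/def2-SVP gave them, the barrier in electronic energy above the separated molecules in the gas phase is 14.0 kcal/mol at B3LYP-D3(BJ)/def2-SVP, 15.9 kcal/mol at PBE0-D3(BJ)/def2-TZVP and 19.8 kcal/mol at ωB97X-D/6-311+G(d,p).

Now turn to the other end of the path. How does the product side lie against the two starting molecules? For the optimised structures, the calculation has a reaction energy of -12.7 kcal/mol at B3LYP-D3(BJ)/def2-SVP in the gas phase, in electronic energy, between the separate, relaxed molecules of the two sides. The next single point yields a reaction energy of -16.5 kcal/mol at PBE0-D3(BJ)/def2-TZVP//B3LYP-D3(BJ)/def2-SVP in the gas phase, in electronic energy, between the separate, relaxed molecules of the two sides. The remaining one comes out with a reaction energy of -13.4 kcal/mol at ωB97X-D/6-311+G(d,p)//B3LYP-D3(BJ)/def2-SVP in the gas phase, in electronic energy, between the separate, relaxed molecules of the two sides.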